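I take the drawing as it stands: `C1CC1[NH2+:5][BH3-:9].C/[N:4]=[CH:1]/CCC#N>>C1CC1[NH:5][BH2:9].C[NH:4][CH2:1]CCC#N`. The forecaster reasoned that H9 on boron should leave as a hydride. It reasoned that H5 on N5 should leave as a proton. The step drawn here, read from left to right, is a transfer of two hydrogens from an amine borane to an imine. Partner A is `[BH3-:9][NH2+:5]C1CC1`, which bears H9, N5, H5 and B9, and partner B is `C/[N:4]=[CH:1]/CCC#N`, which bears C1 and N4.

I read the labels and commit to the bookkeeping. B9-H9 breaks and H9-C1 forms. H5-N5 breaks and H5-N4 forms. C1-N4 drops to a single bond.

Now the groups. The forecaster judged that the cyclopropyl group on N5 should ease the release of H5. It thought that the methyl group on N4 should help that nitrogen take up a proton. It thought that the same methyl group should make C1 a slightly poorer target for the hydride. The cyano group should help the attack on C1 a little. The forecaster concluded that C1 should be a decent hydride acceptor. From these pulls the forecaster guessed a figure for the barrier above the complex. The forecaster expected H5 to stay held mainly by N5 at the transition state. That would leave H5-N5 only stretched and H5-N4 still open. The forecaster pictured H9 in mid-transfer and H5 trailing it. It concluded that the transition state would be central.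

That is the picture. I go to the calculation, one item at a time.

I take H5 now. It starts on N5 with H5-N5 at 1.05 Å at the reactant end of the path. The optimised structure then has H5-N5 at 1.24 Å at the transition state. The forecast of 1.15 Å for H5-N5 came out 0.09 Å too short, which counts as a hit.

I stay with H5 and look at where it ends up. The path closes on H5-N4 at 1.02 Å at the product end of the path. The computed saddle point has H5-N4 at 1.35 Å at the transition state. The forecast of 1.45 Å for H5-N4 came out 0.10 Å too long, which counts as a hit.

Next comes H9. The path opens with B9-H9 at 1.23 Å at the reactant end of the path. I then read B9-H9 at 1.35 Å at the transition state and H9-C1 at 1.53 Å. The path closes on H9-C1 at 1.11 Å at the product end of the path.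

Lengths are one measure. I want a second one, so I fix its terms: charges are IAO charges and bond orders are Wiberg bond orders in the IAO basis, at B3LYP-D3(BJ)/def2-SVP. The bond order of H9-C1 at the transition state, 0.33, is smaller than that of H5-N4, 0.40. The bond order of B9-H9 at the transition state, 0.60, is larger than that of H5-N5, 0.50. By these bond orders, the forecast that H5 would trail H9 does not hold. The path runs in one stage. On average the four forming and breaking bonds stand at 36% of their change in bond order at the transition state. At the transition state, H5-N4, H9-C1, H5-N5 and B9-H9 are about equally far along. The blind forecast that the transition state would be central does not hold: this is an early transition state.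

Where does the charge go? Partner A has given up 0.08 e of charge at the transition state. Partner B has taken up 0.08 e of charge at the transition state. I check the orbitals next. The gap from the HOMO of partner B to the LUMO of partner A at B3LYP-D3(BJ)/def2-SVP, 7.7 eV, is larger than the gap from the HOMO of partner A to the LUMO of partner B at B3LYP-D3(BJ)/def2-SVP, 6.8 eV.

Now I am ready for energies, and I fix the convention: unless something else is named, barriers are counted from the complex of the two partners and given in electronic energy, in the gas phase, at M06-2X/def2-TZVP//B3LYP-D3(BJ)/def2-SVP. I begin with the cost of bending the two partners. The electronic distortion energy of partner A at B3LYP-D3(BJ)/def2-SVP in the gas phase, 26.8 kcal/mol, is larger than that of partner B, 11.9 kcal/mol. The 26.8 kcal/mol of electronic energy to distort partner A, the 11.9 kcal/mol of electronic energy to distort partner B and the electronic interaction energy of -31.3 kcal/mol between them add up to the barrier of 7.4 kcal/mol in electronic energy above the separated molecules at B3LYP-D3(BJ)/def2-SVP in the gas phase. The far end of the path comes next, with a -22.1 kcal/mol reaction energy between the minima at the two ends of the path, in electronic energy at M06-2X/def2-TZVP//B3LYP-D3(BJ)/def2-SVP in the gas phase. The height I came for stands at a 23.4 kcal/mol barrier above the complex of the two partners, in electronic energy at M06-2X/def2-TZVP//B3LYP-D3(BJ)/def2-SVP in the gas phase. The blind forecast of 22.0 kcal/mol for the barrier in electronic energy above the complex of the two partners at M06-2X/def2-TZVP//B3LYP-D3(BJ)/def2-SVP in the gas phase came out 1.4 kcal/mol too low, which counts as a hit.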